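`C[CH:1]([CH3:5])[S@@:7](C)=[N:3]C(=O)c1ccccc1`

The sulfur atom S7 is bound to three neighbours: a methyl group, the doubly bonded nitrogen N3, and the carbon C1. C1 carries a hydrogen and two methyl carbons. C5 is one of those two, and H5 is one of its three hydrogens. N3 carries a benzoyl group, which appears unchanged on both sides of the arrow.

The step as drawn is `C[CH:1]([CH3:5])[S@@:7](C)=[N:3]C(=O)c1ccccc1>>C[CH:1]=[CH2:5].C[S:7][NH:3]C(=O)c1ccccc1`. As drawn, from left to right, this step is a syn elimination of a sulfilimine over five centres, the nitrogen taking the beta hydrogen, giving an alkene and a sulfenamide.

Which bonds must change? Reading the two sides, H5 passes from C5 to N3. The N-H bond H5-N3 forms, while H5-C5 and C1-S7 break. C5-C1 rises to a double bond, S7-N3 drops to a single bond, and the methyl group stays on the sulfur of the second product.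

Two things remain open once the drawing is read. How high is the barrier to this change, and how far does that height depend on the level of theory? And where does the energy of the two sides stand?

Which structures carry all these energies? The saddle point and the minima on both sides were optimised at B3LYP-D3(BJ)/def2-SVP in the gas phase, and every other level is a single point on those geometries. Unless something else is named, an energy here is an electronic energy at B3LYP-D3(BJ)/def2-SVP in the gas phase and a barrier is counted from the reactant at its lowest located minimum.

What does the dispersion term contribute to the barrier? In the calculation, at B3LYP-D3(BJ)/def2-SVP, in electronic energy, the D3(BJ) dispersion term moves the barrier, counted from the reactant at its lowest located minimum, by 0.6 kcal/mol: the two values count as about the same.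

What does a change of basis set do? As computed, in electronic energy in the gas phase, the change from B3LYP-D3(BJ)/def2-SVP to B3LYP-D3(BJ)/6-31G(d)//B3LYP-D3(BJ)/def2-SVP raises the barrier, counted from the reactant at its lowest located minimum, by 3.0 kcal/mol.

And a change of functional, with the basis set kept? On the same geometries, in electronic energy in the gas phase, the change from B3LYP-D3(BJ)/def2-SVP to ωB97X-D/def2-SVP//B3LYP-D3(BJ)/def2-SVP raises the barrier, counted from the reactant at its lowest located minimum, by 4.5 kcal/mol.

And a change of both functional and basis set? The calculation has it that in electronic energy in the gas phase, the change from B3LYP-D3(BJ)/def2-SVP to ωB97X-D/def2-TZVP//B3LYP-D3(BJ)/def2-SVP raises the barrier, counted from the reactant at its lowest located minimum, by 9.3 kcal/mol.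

How high, then, are the barriers themselves, taken in the same order? For this one saddle point, level after level on the same structures (the saddle point and the minima on both sides, from B3LYP-D3(BJ)/def2-SVP), the barrier in electronic energy above the reactant at its lowest located minimum in the gas phase reads 24.9 kcal/mol at B3LYP-D3(BJ)/def2-SVP, 24.3 kcal/mol at B3LYP/def2-SVP, 27.9 kcal/mol at B3LYP-D3(BJ)/6-31G(d), 29.4 kcal/mol at ωB97X-D/def2-SVP and 34.2 kcal/mol at ωB97X-D/def2-TZVP.

Now the two sides of the reaction, each taken as separate molecules. The step comes with a reaction energy of 1.2 kcal/mol in electronic energy between the separate, relaxed molecules of the two sides at B3LYP-D3(BJ)/def2-SVP in the gas phase. Next stands a reaction energy of -6.7 kcal/mol in electronic energy between the separate, relaxed molecules of the two sides at B3LYP/def2-SVP//B3LYP-D3(BJ)/def2-SVP in the gas phase. Then comes a reaction energy of 4.7 kcal/mol in electronic energy between the separate, relaxed molecules of the two sides at B3LYP-D3(BJ)/6-31G(d)//B3LYP-D3(BJ)/def2-SVP in the gas phase. After it stand a reaction energy of 0.5 kcal/mol in electronic energy between the separate, relaxed molecules of the two sides at ωB97X-D/def2-SVP//B3LYP-D3(BJ)/def2-SVP in the gas phase and a reaction energy of 4.0 kcal/mol in electronic energy between the separate, relaxed molecules of the two sides at ωB97X-D/def2-TZVP//B3LYP-D3(BJ)/def2-SVP in the gas phase.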